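How high is the barrier of this step, and how much does the number depend on the level of theory?

Look at the bonds in `c1ccc(CC[C:1]#[CH:2])cc1.C[S:9][OH:8]>>C[S@:9]([C:1](CCc1ccccc1)=[CH2:2])=[O:8]`: C2-H8 and C1-S9 have to form, and O8-H8 has to break. H8 leaves O8 for C2, the terminal carbon of the alkyne. S9 keeps its methyl group and attaches to C1, the carbon that carries the chain ending in the phenyl ring. C2-C1 is drawn as a triple bond on the left and as a double bond on the right, and O8-S9 goes from a single bond to a double bond. The step drawn here, read from left to right, is a syn addition of a sulfenic acid to an alkyne over five centres, giving the vinyl sulfoxide.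

The saddle point and the minima on both sides were optimised at B3LYP-D3(BJ)/def2-SVP, and every other level here is a single point on those geometries. Each barrier belongs to its level, which leaves three questions for you. How high is the barrier at each level? What does the reaction energy come to at each? And how far does each barrier at a single point lie from the one at the geometry's own level?

One convention comes before any energy: the level is B3LYP-D3(BJ)/def2-SVP in the gas phase and the energies are given in electronic energy, unless something else is named; a barrier is counted from the separated molecules. For the structures as optimised, the calculation gives a barrier of 5.9 kcal/mol above the separated molecules, in electronic energy at B3LYP-D3(BJ)/def2-SVP in the gas phase. The first single point yields a barrier of 14.0 kcal/mol above the separated molecules, in electronic energy at B3LYP/6-31G(d)//B3LYP-D3(BJ)/def2-SVP in the gas phase. The second brings a barrier of 11.3 kcal/mol above the separated molecules, in electronic energy at ωB97X-D/def2-SVP//B3LYP-D3(BJ)/def2-SVP in the gas phase. With the same functional and the other basis set, the step has a barrier of 12.7 kcal/mol above the separated molecules, in electronic energy at ωB97X-D/def2-TZVP//B3LYP-D3(BJ)/def2-SVP in the gas phase. The last in the line has a barrier of 12.5 kcal/mol above the separated molecules, in electronic energy at ωB97M-V/def2-TZVP//B3LYP-D3(BJ)/def2-SVP in the gas phase.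

Now look at the far end of the path, where the vinyl sulfoxide stands against the two starting molecules. For the structures as optimised, the step has a reaction energy of -27.3 kcal/mol between the separate, relaxed molecules of the two sides, in electronic energy at B3LYP-D3(BJ)/def2-SVP in the gas phase. The first single point yields a reaction energy of -23.1 kcal/mol between the separate, relaxed molecules of the two sides, in electronic energy at B3LYP/6-31G(d)//B3LYP-D3(BJ)/def2-SVP in the gas phase. The second brings a reaction energy of -25.7 kcal/mol between the separate, relaxed molecules of the two sides, in electronic energy at ωB97X-D/def2-SVP//B3LYP-D3(BJ)/def2-SVP in the gas phase. The same functional with the other basis set has a reaction energy of -32.2 kcal/mol between the separate, relaxed molecules of the two sides, in electronic energy at ωB97X-D/def2-TZVP//B3LYP-D3(BJ)/def2-SVP in the gas phase. The last in the line yields a reaction energy of -30.9 kcal/mol between the separate, relaxed molecules of the two sides, in electronic energy at ωB97M-V/def2-TZVP//B3LYP-D3(BJ)/def2-SVP in the gas phase.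

That leaves your third question, and we take the single points in the same order. To begin with, from B3LYP-D3(BJ)/def2-SVP to B3LYP/6-31G(d)//B3LYP-D3(BJ)/def2-SVP the barrier, counted from the separated molecules, rises by 8.1 kcal/mol; both barriers are in electronic energy in the gas phase. Next, from B3LYP-D3(BJ)/def2-SVP to ωB97X-D/def2-SVP//B3LYP-D3(BJ)/def2-SVP the barrier, counted from the separated molecules, rises by 5.4 kcal/mol; both barriers are in electronic energy in the gas phase. With the basis set changed, from B3LYP-D3(BJ)/def2-SVP to ωB97X-D/def2-TZVP//B3LYP-D3(BJ)/def2-SVP the barrier, counted from the separated molecules, rises by 6.8 kcal/mol; both barriers are in electronic energy in the gas phase. Finally, from B3LYP-D3(BJ)/def2-SVP to ωB97M-V/def2-TZVP//B3LYP-D3(BJ)/def2-SVP the barrier, counted from the separated molecules, rises by 6.6 kcal/mol; both barriers are in electronic energy in the gas phase.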